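`N#C[C@H:4]([CH:6]=[O:3])[CH3:1]`

I start with the ring. At the saddle point the reacting atoms form a ring of five: C1, H1, H6, C6, C4. I trace it once round. C1 holds H1. H1 meets H6. H6 sits on C6. C6 is bonded to C4. C4 is bonded back to C1. The ring is closed.

The starting molecule is `C[C@H](C#N)C=O`, with labels `N#C[C@H:4]([CH:6]=[O:3])[CH3:1]`. C4 carries three groups: the cyano group, the aldehyde group and the methyl group. O3 hangs on C6, outside the ring.

Now the bonds. C1-H1 breaks. C6-H6 breaks. H1-H6 forms, and that pair leaves as `[H][H]`. C4-C6 breaks and C6-O3 rises to a triple bond, so C6 and O3 leave as `[C-]#[O+]`. C1-C4 rises to a double bond, and what remains is `C=CC#N`. I count: three bonds broken, one formed. One molecule goes in, three come out.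

I commit to that picture and move on to energies. A convention comes before any number: energies are given in electronic energy at B3LYP-D3(BJ)/def2-SVP in the gas phase, unless something else is named, and a barrier is counted from the minimum at the reactant end of the path. The saddle point and the minima on both sides were optimised there, and every other level is a single point on those geometries.

What is open? How high is the barrier at each level? How much does the number move when the level changes? What does the reaction energy do?

Barriers come next, one functional after another. The calculation gives that with the saddle point and the minima on both sides kept as optimised at B3LYP-D3(BJ)/def2-SVP, the barrier in electronic energy above the minimum at the reactant end of the path in the gas phase comes to 70.9 kcal/mol at B3LYP/def2-SVP, 73.0 kcal/mol at M06-2X/def2-TZVP, 73.6 kcal/mol at ωB97M-V/def2-TZVP and 69.5 kcal/mol at B3LYP-D3(BJ)/def2-SVP.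

Now the reaction energies, in the same order. The geometry's own level gives a reaction energy of 38.8 kcal/mol in electronic energy between the minima at the two ends of the path at B3LYP-D3(BJ)/def2-SVP in the gas phase. Next the calculation gives a reaction energy of 37.1 kcal/mol in electronic energy between the minima at the two ends of the path at B3LYP/def2-SVP//B3LYP-D3(BJ)/def2-SVP in the gas phase. Then comes a reaction energy of 33.6 kcal/mol in electronic energy between the minima at the two ends of the path at M06-2X/def2-TZVP//B3LYP-D3(BJ)/def2-SVP in the gas phase. The remaining functional gives a reaction energy of 33.6 kcal/mol in electronic energy between the minima at the two ends of the path at ωB97M-V/def2-TZVP//B3LYP-D3(BJ)/def2-SVP in the gas phase.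

Now the shifts of the barrier against the geometry's own level. According to the calculation, going from B3LYP-D3(BJ)/def2-SVP to B3LYP/def2-SVP//B3LYP-D3(BJ)/def2-SVP, in electronic energy in the gas phase, raises the barrier, counted from the minimum at the reactant end of the path, by 1.4 kcal/mol. For the next functional, going from B3LYP-D3(BJ)/def2-SVP to M06-2X/def2-TZVP//B3LYP-D3(BJ)/def2-SVP, in electronic energy in the gas phase, raises the barrier, counted from the minimum at the reactant end of the path, by 3.5 kcal/mol. For the remaining one, going from B3LYP-D3(BJ)/def2-SVP to ωB97M-V/def2-TZVP//B3LYP-D3(BJ)/def2-SVP, in electronic energy in the gas phase, raises the barrier, counted from the minimum at the reactant end of the path, by 4.1 kcal/mol.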